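Which bonds does this step make and which does it alter when its two molecules join, and what separates the two reaction energies of the step?

The ring in which the bonds change has five atoms, and it can be read from the reaction as drawn: `C/[N:2]=[N+:7](\C)[N-:6]C(=O)C(F)(F)F.C[C:5]#[C:8]CC#N>>C[N:2]1[N:7](C)[N:6](C(=O)C(F)(F)F)[C:5](C)=[C:8]1CC#N`.

The step drawn here, read from left to right, is a 1,3-dipolar cycloaddition of an azimine to an alkyne.

On the left stands the azimine `C/[N:2]=[N+:7](\C)[N-:6]C(=O)C(F)(F)F`, a chain of three nitrogen atoms. N2 is one end of the chain, doubly bonded to N7, and N6 is the other end. N7 bears a formal positive charge and N6 a formal negative charge. Beside it stands the alkyne `C[C:5]#[C:8]CC#N`, whose reacting atoms are the triply bonded C5 and C8. On the right stands one molecule, `C[N:2]1[N:7](C)[N:6](C(=O)C(F)(F)F)[C:5](C)=[C:8]1CC#N`, whose ring is made up of those three nitrogen atoms and those two carbon atoms, and which has no formal charge on N7 or N6.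

Two bonds form. N2-C8 is a new bond between N2, which bears a methyl group, and C8, which bears a methylene group carrying the cyano group. N6-C5 is a new bond between N6, which bears the trifluoroacetyl group, and C5, which bears a methyl group. N7 bears a methyl group as well. No pair of bonded atoms parts in this step. N2-N7 drops to a single bond, and C8-C5 drops from a triple bond to a double bond.

Energies, geometries and harmonic frequencies alike come from B3LYP-D3(BJ)/def2-SVP, gas phase; each reaction energy is the difference between the separate, relaxed molecules of the two sides: what the product side has, less what the reactant side has; the class is one in which two molecules become one; free energies are for ideal gases at 298.15 K, each species at 1 atm.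

The electronic reaction energy of this step, -65.4 kcal/mol, becomes -45.4 kcal/mol in free energy: the correction amounts to +20.0 kcal/mol.

By itself the entropy term is +17.1 kcal/mol: of two molecules' translation and rotation only one molecule's is left in the product; zero-point energy and thermal enthalpy make up the other +2.9 kcal/mol of the correction.

Whatever the class, over 22,021 computed steps in which two molecules become one, the largest with 28 non-hydrogen atoms, the correction has a median of +18.1 kcal/mol, and four in five lie between +16.1 kcal/mol and +19.7 kcal/mol; without a class to go by, the estimate is the electronic reaction energy plus 18.1 kcal/mol, give or take 2.0 kcal/mol. That count is mostly of cycloadditions, though, and a whole class of any kind can lie outside its margin, often at about 15 kcal/mol.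

Within the class, over 413 counted steps, the correction has its median at +17.3 kcal/mol; +15.5 kcal/mol to +18.9 kcal/mol holds four of five; this step's own correction lies over that range.

For a further step of the class: add 17.3 kcal/mol to its electronic reaction energy to obtain the one in free energy; margin 1.8 kcal/mol, as far as that range reaches from the median; the two margins come from how far the corrections scatter; the error of the level itself is in neither.

For this step the coarser estimate is -47.3 kcal/mol, the computed value -45.4 kcal/mol: 1.9 kcal/mol away, inside the coarser rule's margin of 2.0 kcal/mol.

The class's rule yields -65.4 kcal/mol plus 17.3 kcal/mol, that is -48.1 kcal/mol, and leaves 2.7 kcal/mol to the computed -45.4 kcal/mol: outside the class's margin of 1.8 kcal/mol; the nearer estimate is the coarser one. With the geometries unchanged, a better level, ωB97M-V/def2-TZVP, gives this step an electronic reaction energy of -62.8 kcal/mol.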